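The bonds change in a ring of six reacting atoms at the saddle point, in this reaction: `[H]/[N:8]=[CH:9]/[CH:3](C)[CH2:6][CH:4](O)O>>O[C:4](O)=[CH2:6].C/[CH:3]=[CH:9]\[NH2:8]`. In this step a hydrogen-nitrogen bond forms, a carbon-carbon bond breaks, a carbon-hydrogen bond breaks, two carbon-carbon single bonds become double bonds and a carbon-nitrogen double bond becomes a single bond; the steps of its class, steps that start from one molecule, taken from a public data set and computed anew, all share this pattern of bonds between the same elements. The sorting looks at the changing bonds and at which of them share an atom, at nothing beyond in the molecule; the members hold up to 9 non-hydrogen atoms. The reactant is one open chain with an imine at one end and a geminal diol at the other. N8 bears one hydrogen and is doubly bonded to C9, which carries one hydrogen and is joined to C3. C3 bears a methyl group and one hydrogen and is joined to the methylene carbon C6. C6 is joined to C4, which bears two hydroxyl groups and the hydrogen H4. The H4-C4 bond breaks and the N8-H4 bond forms, handing H4 from carbon to nitrogen. The C3-C6 bond breaks as well, and the chain comes apart into two molecules. C4-C6 rises to a double bond, C9-C3 rises to a double bond, and N8-C9 drops to a single bond. One product is an alkene with both hydroxyl groups on C4 and a methylene end at C6; the other is an enamine with the methyl group on C3 and an amino group on C9, N8 now holding two hydrogens. The two barriers are taken from the minimum at the reactant end of the path; one level serves throughout, B3LYP-D3(BJ)/def2-SVP in the gas phase, for geometries and harmonic frequencies too; in this class one molecule passes through the saddle point. No vibration is ever at rest; what all of them keep at absolute zero is the zero-point energy, and its change enters the barrier. This step's barrier: 57.3 kcal/mol in electronic energy, 53.0 kcal/mol with zero-point energy; the correction is -4.3 kcal/mol. 33 of this class's steps give a median correction of -4.7 kcal/mol; their middle four fifths span -5.4 kcal/mol to -3.7 kcal/mol; the step told here lies inside that range. To estimate a further step of this class, take 4.7 kcal/mol off its electronic barrier and expect to be within 1.0 kcal/mol, as for at least four in five counted steps. The rule's answer for this step is 52.6 kcal/mol, the calculated barrier 53.0 kcal/mol; they part by 0.4 kcal/mol: inside the margin. This step's electronic barrier is better taken from ωB97M-V/def2-TZVP, which on the same geometries gives 65.7 kcal/mol.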